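`N/[CH:6]=[C:9](/O)C[C:4](=O)[NH2:7]`

C6 of the starting molecule carries an amino group and one hydrogen, C9 at the other end of its double bond carries a hydroxyl group and a methylene group, and that methylene group is bonded to C4, the carbonyl carbon of a primary amide whose nitrogen is N7: `N/[CH:6]=[C:9](/O)C[C:4](=O)[NH2:7]>>N[CH:6]([C@:9]1(O)C[C:4]1=O)[NH2:7]`. What changes in this step is this: a carbon-carbon bond forms, a carbon-nitrogen bond forms, a carbon-nitrogen bond breaks and a carbon-carbon double bond becomes a single bond; the class of this step holds steps that start from one molecule, taken from two public data sets and computed anew, that share one pattern of such changes with it. Membership goes by the changing bonds and by which of them share an atom, not by what else the molecule bears; the largest member has 10 non-hydrogen atoms. The starting molecule `N/[CH:6]=[C:9](/O)C[C:4]([NH2:7])=O` is a chain of four carbons, with the C6-C9 double bond at one end and the amide group at the other. In this step the amide nitrogen N7 parts from its carbonyl carbon: C4-N7 breaks. N7 moves to C6, where N7-C6 forms as a new bond. C4 bonds to C9 across the methylene group, and C4-C9 forms. C9-C6 drops to a single bond. At the saddle point C4, N7, C6 and C9 make up a ring of four atoms. The product `N[CH:6]([NH2:7])[C@:9]1(O)C[C:4]1=O` holds a new three-membered ring of carbon atoms. In it C4 is a ring ketone carbon, C9 is a ring carbon bearing the hydroxyl group and C6, and C6 bears two amino groups and one hydrogen. Both barriers are electronic energies in the gas phase, counted from the minimum at the reactant end of the path, on geometries from B3LYP-D3(BJ)/def2-SVP. At M06-2X/def2-TZVP this step's barrier is 81.7 kcal/mol, at ωB97M-V/def2-TZVP 81.1 kcal/mol: a move by -0.6 kcal/mol. Over 182 steps of the class, computed alike, that change has a median of -1.1 kcal/mol; its middle eight tenths run from -2.2 kcal/mol to -0.2 kcal/mol: this step lies inside that span. The barrier at ωB97M-V/def2-TZVP of a next step computed alike is estimated by its barrier at M06-2X/def2-TZVP with the class's median added, give or take 1.1 kcal/mol: the sum lay that near in eight of ten or more of the steps counted. Taken as it is, this step's barrier at M06-2X/def2-TZVP misses the one at ωB97M-V/def2-TZVP by 0.6 kcal/mol; with the median added it reads 80.6 kcal/mol and misses by 0.5 kcal/mol: within the allowance. This step is itself among the 182 steps counted.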